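`O=[C:8]1[CH2:1][C@@:9](c2ccc(F)cc2)(C(F)(F)F)[O:2]1>>O=[C:8]=[CH2:1].Fc1ccc([C:9](C(F)(F)F)=[O:2])cc1`

`CC(=O)OC[C@:9]1(C(F)(F)F)[CH2:1][C:8](=O)[O:2]1>>CC(=O)OC[C:9](C(F)(F)F)=[O:2].O=[C:8]=[CH2:1]`

The pair shown is made of two reactions of a single class: from left to right as drawn, a [2+2] cycloreversion of a beta-lactone to a ketene and a carbonyl compound each time.

The single change between the two structures is the group on C9: a 4-fluorophenyl ring in the 4-fluorophenyl member, an acetoxymethyl group in the acetoxymethyl member. Each left-hand side is one molecule, a beta-lactone with a four-membered ring. The atoms of that ring are C8, C1, C9 and O2, in the sequence of their connections, and C8 is the carbonyl carbon of the lactone. Each right-hand side is two separate molecules: ketene, which holds C1 and C8, and a carbonyl compound, which holds C9 and O2. Between the two sides, in both reactions alike, C1-C9 and O2-C8 break, while C1-C8 rises to a double bond and C9-O2 rises to a double bond. On the left-hand side the changed group stands directly on C9, an atom whose bonds change. In the 4-fluorophenyl member one ring carbon of the group is bonded to C9, and the fluorine stands para to that carbon, further off from the reacting atoms. In the acetoxymethyl member the methylene carbon of the group is bonded to C9, and the ester oxygen and the acetyl unit stand beyond it. On the right-hand side each group stands on C9 again, now the carbonyl carbon of the carbonyl compound, and ketene carries neither group.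

The four numbers rest on the structures optimised in the gas phase; the four reaction energies are electronic energies, computed at B3LYP-D3(BJ)/def2-SVP; lower means more negative or less positive, and a lower member is named only where the two differ by more than 1.0 kcal/mol; a reaction energy is, for both members, the difference between the separate, relaxed molecules of the two sides, left-hand side subtracted from right-hand side. The 4-fluorophenyl member has a reaction energy of 30.0 kcal/mol in the gas phase, the acetoxymethyl member one of 36.4 kcal/mol; the 4-fluorophenyl member's reaction energy is the lower of the two, by 6.4 kcal/mol. In a conductor-like polarizable continuum model of toluene the reaction energy of the 4-fluorophenyl member is 30.3 kcal/mol and that of the acetoxymethyl member 36.0 kcal/mol; the 4-fluorophenyl member's reaction energy is the lower of the two, by 5.7 kcal/mol. The acetoxymethyl member's reaction energy less the 4-fluorophenyl member's equals the energy of an exchange on paper, in which the acetoxymethyl member's reaction runs forwards and the 4-fluorophenyl member's backwards. The shifts from the gas phase to the conductor-like model of toluene are +0.3 kcal/mol (the 4-fluorophenyl member) and -0.4 kcal/mol (the acetoxymethyl member): the difference goes from +6.4 kcal/mol to +5.7 kcal/mol, a change of 0.7 kcal/mol. The count for this class covers 170 pairs built from 138 reactions: the median shift of a reaction energy is 0.2 kcal/mol in size, the median change of a difference 0.2 kcal/mol; eight in ten differences change by 0.5 kcal/mol or less; a lower member can be named in the gas phase in 136 pairs: in the conductor-like model of toluene the same member is lower in 135, the other in none, and the call is too close in 1; that count includes this pair. Looking ahead to the next pair of this class, the difference in the gas phase is kept as the estimate in the conductor-like model of toluene, with 0.5 kcal/mol either way covering eight cases out of ten; in 135 of the 136 ranked pairs the lower member stays the same; here the difference is no steadier than a single reaction energy, whose median shift is 0.2 kcal/mol against 0.2 kcal/mol; agreement between the two settings is counted; the accuracy of the continuum model is a separate matter. In this pair the difference changes by 0.7 kcal/mol, outside the rule's 0.5 kcal/mol; in the gas phase as in the conductor-like model of toluene, the lower reaction energy belongs to the 4-fluorophenyl member.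

How often such an estimate holds was counted on some computed cases of the class; for further cases it may hold less often.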